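`Cc1ccc(C[S:3]C)cc1.C[CH2:7][Cl:5]`

Study notes, sulfide plus ethyl chloride. Begin with what the drawing gives. S3 is a sulfur with two carbon neighbours. One is a methyl group. The other is a benzylic methylene, and that methylene hangs on a benzene ring that carries a methyl group in the para position. The second molecule is small: C7 is a methylene carbon with a methyl group on one side and Cl5 on the other, and Cl5 is the one atom of that molecule that is neither carbon nor hydrogen. The whole reaction as drawn: `Cc1ccc(C[S:3]C)cc1.C[CH2:7][Cl:5]>>Cc1ccc(C[S@+:3](C)[CH2:7]C)cc1.[Cl-:5]`. As drawn, from left to right, this step is a bimolecular alkylation of a sulfide by an alkyl halide to a sulfonium salt.

Reading across the arrow, S3-C7 forms and C7-Cl5 breaks, and these are the only two bonds that change. The ring, the methyl group on it, the benzylic methylene and the methyl group on S3 all come through as drawn. C7 keeps its methyl group on both sides of the arrow. On the right-hand side S3 holds three different carbon groups, methyl, ethyl and the benzylic one, and that species is a sulfonium cation. Cl5 stands alone there as chloride. So a neutral pair on the left gives two ions on the right.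

Conventions for these notes: barriers are counted from the complex of the two partners; unless something else is named they are given in electronic energy, in a conductor-like polarizable continuum model of acetonitrile, at B3LYP-D3(BJ)/ma-def2-SVP (with p functions on hydrogen); the geometries were optimised in that medium too. Bond orders are Wiberg bond orders in the IAO basis and charges are IAO charges. The path runs in one stage.

Now along the path, from the reactant end. How long are S3-C7 and C7-Cl5 partway up the climb, and what bond orders do they have there? 23% into the stretch of the path in which the bonds change, the electronic energy at B3LYP-D3(BJ)/ma-def2-SVP (with p functions on hydrogen) in a conductor-like polarizable continuum model of acetonitrile stands at 12.8 kcal/mol above the complex of the two partners; S3-C7 is 2.76 Å long (bond order 0.14), C7-Cl5 is 2.17 Å long (0.70).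

Where does the transition state lie? The transition state lies at 47% of the stretch of the path in which the bonds change. How high does it stand? The calculation gives a barrier of 16.9 kcal/mol in electronic energy above the complex of the two partners at B3LYP-D3(BJ)/ma-def2-SVP (with p functions on hydrogen) in a conductor-like polarizable continuum model of acetonitrile. For the same step there is also a barrier of 24.7 kcal/mol in electronic energy above the complex of the two partners at ωB97M-V/def2-TZVP//B3LYP-D3(BJ)/ma-def2-SVP (with p functions on hydrogen) in a conductor-like polarizable continuum model of acetonitrile.

How far have the two bonds changed at that point, going by bond order? The two forming and breaking bonds have made 48% of their change in bond order at the transition state, on average: by that measure (under 40% early, over 60% late) it is central; where it lies on the way, in per cent of the stretch, is another measure.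

What do S3-C7 and C7-Cl5 look like on the way down? 76% into the stretch of the path in which the bonds change, the electronic energy at B3LYP-D3(BJ)/ma-def2-SVP (with p functions on hydrogen) in a conductor-like polarizable continuum model of acetonitrile stands at 11.0 kcal/mol above the complex of the two partners; S3-C7 is 2.22 Å long (bond order 0.71), C7-Cl5 is 2.71 Å long (0.13). The point at 76% of that stretch is not the path's end: its energy stands 20.9 kcal/mol above the minimum at the product end of the path. The step comes out with a reaction energy in electronic energy between the minima at the two ends of the path at B3LYP-D3(BJ)/ma-def2-SVP (with p functions on hydrogen) in a conductor-like polarizable continuum model of acetonitrile that comes to -9.9 kcal/mol.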